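`C[C:9](=[O:6])[C:8](c1cccnc1)=[C:2]=[O:10].[CH2:4]=[O:3]`

Let us begin with the one thing we change: the group on C8, which is 3-pyridyl in one member and acetoxymethyl in the other. Here is the first reaction on the board: `C[C:9](=[O:6])[C:8](c1cccnc1)=[C:2]=[O:10].[CH2:4]=[O:3]>>C[C:9]1=[C:8](c2cccnc2)[C:2](=[O:10])[O:3][CH2:4][O:6]1`. The second member starts from `CC(=O)OC[C:8](=[C:2]=[O:10])[C:9](C)=[O:6]` and meets the same partner, `C=O`. Everything else in the two drawings is identical. The 3-pyridyl group joins C8 through a ring carbon, the acetoxymethyl group through a methylene carbon.

Now we read the drawing. Two bonds form: O6-C4 and C2-O3. The product is drawn with a six-membered ring. Where does our group stand relative to all this? C8 forms no new bond, yet it is a reacting atom: C9-C8 rises to a double bond and C8-C2 drops to a single bond. O6-C9 and C4-O3 drop to single bonds as well.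

We have three questions on the board. How high is the barrier in each member? How long are the two new bonds at each transition state, and how far has each come? Where does each step end?

We need a convention for the energies: barriers are counted from the separated molecules; unless something else is named they are given in electronic energy, in the gas phase, at ωB97M-V/def2-TZVP//B3LYP-D3(BJ)/def2-SVP. In the calculation, going from the 3-pyridyl member to the acetoxymethyl member raises the barrier in electronic energy above the separated molecules at ωB97M-V/def2-TZVP//B3LYP-D3(BJ)/def2-SVP in the gas phase by 2.2 kcal/mol, from 4.8 kcal/mol to 7.0 kcal/mol.

Now we look at each transition state, starting from the two neighbours of C8. C2 carries the new bond to O3, and C9 carries the oxygen O6 that bonds to C4. How long are these two bonds at the saddle point? In the optimised structures, O6-C4 at the transition state of the 3-pyridyl member, 2.16 Å, and C2-O3, 2.15 Å, are about the same, and O6-C4 at the transition state of the acetoxymethyl member, 2.16 Å, and C2-O3, 2.17 Å, are about the same.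

To speak of progress along a bond, we fix a convention: by bond order is meant the Wiberg bond order in the IAO basis, at B3LYP-D3(BJ)/def2-SVP. Which of the two new bonds has come further in each member? O6-C4 and C2-O3 are about equally far along at the transition state of the 3-pyridyl member, and at the transition state of the acetoxymethyl member, O6-C4 and C2-O3 are about equally far along. Setting the members side by side, the two members are about the same in the O6-C4 distance, the C2-O3 distance, the mean share of their change in bond order that the two forming bonds have made and the synchronicity, all at the transition state. As for the place of the saddle point on the path, the transition state is early in both members.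

Where does each step end? For the two products, the reaction energy in electronic energy between the separate, relaxed molecules of the two sides at ωB97M-V/def2-TZVP//B3LYP-D3(BJ)/def2-SVP in the gas phase for the acetoxymethyl member, -35.1 kcal/mol, is higher than that for the 3-pyridyl member, -37.5 kcal/mol. Finally, we return to the two barriers once again: the barrier in electronic energy above the separated molecules at B3LYP-D3(BJ)/def2-SVP in the gas phase for the 3-pyridyl member, 1.2 kcal/mol, is lower than that for the acetoxymethyl member, 2.7 kcal/mol.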